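Here is the step as drawn: `O[C@H]1[C@H](OC[C@H]2O[C@@H](Oc3c[c:7]c(OC[CH:5]=[CH2:9])c(OC)c3)[C@@H]([C@H]([C@@H]2O)O)O)O[C@H](CO)[C@H]([C@@H]1O)O>>[C@@H]1(O)[C@H]([C@@H]([C@H](O[C@H]1OC[C@H]1O[C@@H](Oc2c[c:7]3c(OC[CH:5][CH2:9]3)c(OC)c2)[C@@H]([C@H]([C@@H]1O)O)O)CO)O)O`. C7 is the radical carbon of the aromatic ring, and the ring carbon next to it carries the allyloxy group. That chain runs through the ether oxygen and a methylene to C5, and C9 is its terminal methylene. A methoxy group sits on the next ring carbon along, and a disaccharide is attached through oxygen on another ring carbon. As drawn, the step is a six-membered ring closure by an aryl radical onto an allyl group. C9-C7 forms, and C9-C5 becomes a single bond. In the product, C5 carries the radical.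

The forecaster reasoned that an aryl radical is very reactive and that trading an alkene pi bond for a strong carbon-carbon sigma bond should give an early transition state with a long forming bond. The forecaster judged that the tether would add to the barrier of a plain addition. The allyl chain would have to rotate out of its preferred orientation, and the oxygen lone pair would lose some conjugation with the ring. The far alkene carbon should also be awkward to reach through so short a link. The forecaster reasoned that the tether might compress the forming bond slightly.

In the reactant, the alkene shows C9-C5 at 1.32 Å at the path's start. The optimised transition state has C9-C7 at 2.32 Å at the transition state, with C9-C5 at 1.34 Å at the saddle point. The forecast of 2.30 Å for C9-C7 proved 0.02 Å too short. The product carries C9-C7 measuring 1.51 Å at the path's product end and C9-C5 at 1.48 Å at the product end.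

How high is the climb to that transition state? The zero is the path's first minimum, in gas-phase electronic energy. Both geometries and energies come from a neural network potential, OrbMol v2. This ring closure has a barrier that comes to 6.8 kcal/mol. The blind forecast of 8.5 kcal/mol for the barrier ended up 1.7 kcal/mol too high. As for where the step lands, the computation finds a reaction energy that comes to -39.7 kcal/mol between the two end minima. One initial conformer lies behind the barrier. The potential imitates ωB97M-V in def2-TZVPD.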